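Start with the ring of five reacting atoms at the saddle point, the ring in which the bonds change, and read its members off the reaction: `CC(=O)[C:4]#[N+:1][O-:3].CCOC(=O)[C:6]#[CH:5]>>CCOC(=O)[c:6]1[c:4](C(C)=O)[n:1][o:3][cH:5]1`. Which atoms are they? The first molecule, a nitrile oxide, brings C4, N1 and O3, and the second, an alkyne, brings C5 and C6.

What do you see on the nitrile oxide? C4 carries an acetyl group and is joined to N1 by a triple bond. N1 is drawn with a positive formal charge, and O3, bonded to it, with a negative one. The chain C4, N1, O3 therefore has two ends, a carbon and an oxygen.

Now the alkyne. C5 carries a hydrogen, C6 carries the ethyl ester group, and a triple bond joins the two. The ends of this alkyne differ, so you must ask which end meets which. The product answers that: C4 is bonded to C6, and O3 is bonded to C5. The hydrogen on C5 thus stands next to the ring oxygen, and the ester group on C6 stands next to the carbon that bears the acetyl group.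

What has been built? Walk round the product: C4, N1, O3, C5, C6 and back to C4, a closed ring of five atoms, an isoxazole.

Now count the changes as drawn. Two bonds form, C4-C6 and O3-C5, and they close the ring in the same step. C4-N1 drops from a triple to a double bond, and so does C6-C5. The formal charges on N1 and O3 are gone from the drawing of the product. Which groups come through untouched? The acetyl group stays on C4, the ester group stays on C6, and the hydrogen stays on C5.

So what does it cost to reach this saddle point?

Each number in a solvent rests on single points at the gas-phase geometries, in electronic energy at B3LYP-D3(BJ)/def2-SVP, and is set against the gas phase; the barrier is counted from the complex of the two partners; up to 0.5 kcal/mol counts as about the same. For the reacting pair the calculation finds a barrier of 15.2 kcal/mol in the gas phase. The conductor-like model lowers the barrier by 1.3 kcal/mol in acetonitrile and lowers it by 0.7 kcal/mol in toluene. SMD lowers the barrier by 1.2 kcal/mol in acetonitrile and lowers it by 0.4 kcal/mol in toluene: the second counts as about the same as in the gas phase. The conductor-like model and SMD lie within 0.5 kcal/mol of each other in the barrier, for each solvent. By charge is meant the IAO charge. The labelled atoms are C4, N1 and O3 of the nitrile oxide and C5 and C6 of the alkyne, and at them C4-C6 and O3-C5 form and C4-N1 and C6-C5 drop from triple to double bonds. The labelled atoms bear 0.18 e less charge, whatever its sign, at the transition state than at the reactant end of the path. Of every 100 steps computed alike whose labelled atoms bear over 0.10 e less charge, signs aside, at the transition state, acetonitrile in the conductor-like model lowers the barrier in 31, leaves it about the same in 36 and raises it in 33: this step is one of the 31 with the lower barrier; in SMD acetonitrile lowers this step's barrier.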